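The bonds to be made in `[CH:1]#[N+:2][NH-:4].CCOC(=O)/[CH:7]=[CH:8]/C>>CCOC(=O)[C@@H:7]1[NH:4][N:2]=[CH:1][C@H:8]1C` are C1-C8 and N4-C7. Nothing in the drawing comes apart entirely: C8-C7 drops to a single bond, and C1-N2, drawn triple in the reactant, stands as a double bond in the product. One partner, `[CH:1]#[N+:2][NH-:4]`, is a chain of three heavy atoms: C1 carries one hydrogen and is triply bonded to N2, N2 bears a formal positive charge, and N4 carries one hydrogen and a formal negative charge. The other partner, `C/[CH:8]=[CH:7]/C(=O)OCC`, is an ethyl ester with a carbon-carbon double bond between C7 and C8: C7 stands next to the ester carbonyl, and C8 carries a methyl group. The chain reacts at its two ends, C1 and N4, and N2 in the middle forms no new bond. The labels say which end meets which carbon: C1 joins C8, the carbon with the methyl group, and N4 joins C7, the carbon with the ester group. The product, `CCOC(=O)[C@@H:7]1[NH:4][N:2]=[CH:1][C@H:8]1C`, has a five-membered ring that runs C7, N4, N2, C1, C8 and back to C7. The ester group stands on C7 and the methyl group on C8, and both of these ring carbons are stereocentres as drawn. C1 and N2 hold the one double bond of the ring, and N4 lies between N2 and C7 with its hydrogen. The formal charges of the chain are gone from the drawn product.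

In the calculation, C1, N2, N4, C7 and C8 form a ring of five atoms at the saddle point, and in the transition state the ester carbonyl is s-cis to the reacting C7-C8 double bond. How high does that saddle point lie?

Energies are electronic, at B3LYP-D3(BJ)/def2-SVP; the barrier is counted from the complex of the two partners; each number in a solvent rests on single points at the gas-phase geometries and is set against the gas phase; 0.5 kcal/mol or less counts as about the same. The calculation gives the step a barrier of 11.4 kcal/mol in the gas phase. The conductor-like model lowers the barrier by 1.8 kcal/mol in acetonitrile and lowers it by 1.0 kcal/mol in toluene. SMD lowers the barrier by 2.0 kcal/mol in acetonitrile and lowers it by 1.0 kcal/mol in toluene. The conductor-like model and SMD lie within 0.5 kcal/mol of each other in the barrier, for each solvent. Charges are IAO charges. The labelled atoms are C1, N2 and N4 of the three-atom chain and C7 and C8 of the double bond in the ester: C1-C8 and N4-C7 form between them, C8-C7 drops to a single bond, C1-N2 is drawn triple on the left and double on the right, and N2-N4 is drawn single on both sides. Signs aside, the labelled atoms bear 0.24 e less charge at the transition state than at the reactant end of the path. Take 100 steps computed alike whose labelled atoms bear over 0.10 e less charge, signs aside, at the transition state: acetonitrile in the conductor-like model lowers the barrier in 30 of them, leaves it about the same in 35 and raises it in 35; this step is among the 30 with the lower barrier; in SMD acetonitrile lowers this step's barrier.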